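How high is the barrier for this step, and how long are the two changing bonds at the transition state?

Begin with what a forecaster had in hand: the drawn structures and the bonds that change, and no number from the calculation. The step is drawn like this: `c12c(c(c([nH]2)CC)Cl)c(nc(n1)Sc1c[n:8]c2ccc[n+]([O-])c2c1)N1C[C@@H](CC1)N.[CH3:2][Br:3]>>c1[n+:8](c2c(cc1Sc1nc(c3c(c(CC)[nH]c3n1)Cl)N1C[C@@H](CC1)N)[n+]([O-])ccc2)[CH3:2].[Br-:3]`. In kind, the step is an SN2 attack on an alkyl halide by the ring nitrogen of a pyridine-type ring.

Read the substrate slowly. N8 stands in a six-membered ring fused to a second six-membered ring, and that second ring carries the N-oxide. A sulfur atom joins the ring of N8 to a fused bicyclic core, which bears a chlorine, an ethyl group and a pyrrolidine ring with an amino group. In bromomethane, C2 is the methyl carbon and Br3 is its bromine. In the reaction as drawn, N8-C2 forms and C2-Br3 breaks. The product has the methyl group on N8, a formal positive charge on N8, and bromide as the anion.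

The forecaster reasoned that the lone pair of N8 would attack C2 from behind and expel bromide. It reasoned that two neutral molecules becoming a cation and an anion would be the main burden on the barrier. The forecaster judged N8 a nitrogen of limited nucleophilicity. It thought the large substrate should stabilise the developing charge better than simple pyridine would. Bromide was expected to leave reluctantly. The forecaster reasoned that bringing two species together at standard pressure would add a free-energy cost to the electronic barrier. It argued that the charge-separated products should lie strongly uphill. It concluded that the transition state should be late. The carbon-bromine bond should be clearly stretched there, and the forming N8-C2 bond should be fairly short.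

Now turn to the calculation. The origin of the energies and geometries is a neural network potential named OrbMol v2. One convention comes before any energy: barriers count from the isolated molecules, in gas-phase free energy (298 K, 1 atm, low modes treated after Grimme), unless noted.

The step faces a 36.6 kcal/mol barrier. The blind guess of 32.0 kcal/mol for the barrier lies 4.6 kcal/mol under the calculated value. A single initial conformer underlies the barrier.

Bond orders and charges come next, and Wiberg bond orders and charges are from GFN2-xTB. The geometry of the reacting atoms comes out with N8-C2-Br3 at 175° at the transition state. The two changing bonds carry N8-C2 with a bond order of 0.38 at the saddle point and C2-Br3 with a bond order of 0.55. The substrate has given up charge at the transition state, and the bromomethane has taken up charge at the saddle point.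

Now the lengths themselves, which were the second half of your question. For the bond that forms, the computation returns N8-C2 of length 1.47 Å in the path's last minimum and an N8-C2 distance of 1.95 Å in the transition structure. The guess of 2.00 Å for N8-C2 is 0.05 Å longer than the calculated value. For the bond that breaks, the optimised structures have a C2-Br3 distance of 1.94 Å in the path's first minimum and a C2-Br3 distance of 2.47 Å in the transition structure. The guess of 2.47 Å for C2-Br3 is exactly the calculated value. The potential aims to copy ωB97M-V with def2-TZVPD.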